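On seeing the two structures, the forecaster thought of a cycloaddition with an activated reaction partner. The forecaster reasoned that each reacting carbon of the quinone stands next to a carbonyl group, so that the barrier should lie in the range of an activated dienophile with a simple diene. It reasoned that the bromine would add some cost, and that the chlorine should damp the diene a little. For the two new bonds the forecaster expected unequal lengths. The forecaster argued that the carbon with the bromine would be harder to approach, so its new bond should stay long. The forecaster judged the unsubstituted carbon of the quinone to be the more accessible end, and it thought that the diene terminus next to the chlorine-bearing carbon should be the more nucleophilic one. The bond between those two was expected to be the more advanced. The forecaster assumed a clearly exothermic reaction, and it pictured a transition state that would keep much of the reactant geometry, so that it should come early.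

Now we put the names on the whiteboard: partner A is `[CH2:4]=[CH:7][C:9](=[CH2:3])Cl`, which bears C3, C4, C7 and C9, and partner B is `O=C1C=CC(=O)[C:5](Br)=[CH:1]1`, which bears C1 and C5. As drawn, C4-C5 forms and C3-C1 forms, and a new six-membered ring appears in `O=C1C=CC(=O)[C@:5]2(Br)[CH2:4][CH:7]=[C:9](Cl)[CH2:3][C@H:1]12`. C7-C9 rises to a double bond. C4-C7, C9-C3 and C5-C1 each drop to a single bond. At the saddle point the reacting atoms form a ring of six atoms, and the arrangement is endo.

We begin with geometry. On the side of the bromine, the optimised saddle point has C4-C5 measuring 2.41 Å at the transition state. For this bond, the forecast of 2.50 Å for C4-C5 was 0.09 Å too long, which counts as a hit. On the other side of the ring we find C3-C1 measuring 2.08 Å. The forecast of 2.15 Å for C3-C1 was 0.07 Å too long, which counts as a hit.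

Next we ask how far the bonds have come, and here we need a convention: the bond orders are of Wiberg's kind, in the IAO basis and the charges are IAO charges, at B3LYP-D3(BJ)/def2-SVP. By that count, C4-C5 stands at 26% of its change in bond order at the transition state, and C3-C1 stands at 46% of its change in bond order. We also note that on average the two forming bonds stand at 36% of their change in bond order. On the place of the saddle point along the path, the blind forecast that the transition state would be early holds: the transition state is early.

What remains is the height of the climb. Our convention for energies: barriers are counted from the separated molecules; unless something else is named they are given in enthalpy, in the gas phase, at ωB97M-V/def2-TZVP//B3LYP-D3(BJ)/def2-SVP. Before the barrier we look at where the path ends, and the calculation gives a reaction energy of -43.3 kcal/mol in enthalpy between the separate, relaxed molecules of the two sides at ωB97M-V/def2-TZVP//B3LYP-D3(BJ)/def2-SVP in the gas phase. For the climb itself we obtain a barrier in enthalpy above the separated molecules at ωB97M-V/def2-TZVP//B3LYP-D3(BJ)/def2-SVP in the gas phase that comes to 15.1 kcal/mol. Set against that number, the blind forecast of 14.0 kcal/mol for the barrier in enthalpy above the separated molecules at ωB97M-V/def2-TZVP//B3LYP-D3(BJ)/def2-SVP in the gas phase was 1.1 kcal/mol too low, which counts as a hit.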